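`C[C:6](C)=[N+:3]=[N-:9].CC(=O)[C:2](C)=[CH2:8]`

Reading the scheme the way I read any scheme, I look at the reacting carbons: two methyl groups sit on C6 of the diazo compound, a methyl group and an acetyl group sit on C2 of the alkene, and C8 is a plain methylene end. On the left stands `C[C:6](C)=[N+:3]=[N-:9]`, where C6 is double-bonded to N3, and N3 is double-bonded to the terminal N9; N3 has the formal plus charge and N9 the formal minus charge. Its partner is `CC(=O)[C:2](C)=[CH2:8]`, a ketone in which C2 is double-bonded to C8 and also bonded to the carbonyl carbon. On the right stands `CC(=O)[C@:2]1(C)[C:6](C)(C)[N:3]=[N:9][CH2:8]1`.

As drawn, from left to right, this step is a 1,3-dipolar cycloaddition of a diazo compound to an alkene.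

The product is one molecule, a five-membered ring of C2, C6, N3, N9 and C8, and it has no formal charges. Two bonds form: C6-C2 joins the diazo carbon to the alkene carbon that holds the acetyl group, and N9-C8 joins the terminal nitrogen to the methylene end. C6-N3 drops to a single bond. C2-C8 drops to a single bond. In the product, C2 and C6 are bonded to each other and neither carries a hydrogen. C2 has four different groups on it, and the drawing gives it one defined configuration.

Both levels are run on one set of geometries, from B3LYP-D3(BJ)/def2-SVP; by reaction energy is meant the difference between the separate, relaxed molecules of the two sides; electronic energies in the gas phase are used throughout. The reaction energy of this step is -30.5 kcal/mol at B3LYP-D3(BJ)/def2-SVP, -25.9 kcal/mol at B3LYP-D3(BJ)/def2-TZVP; the shift is +4.6 kcal/mol. Over 719 counted steps of this class, the shift has a median of +4.7 kcal/mol, eight of ten from +3.8 kcal/mol to +6.3 kcal/mol; this step is among those counted and lies inside that span. For a further step in this class, its reaction energy at B3LYP-D3(BJ)/def2-SVP plus 4.7 kcal/mol stands for the one at B3LYP-D3(BJ)/def2-TZVP, with a margin of 1.6 kcal/mol (how far that span reaches from its median); the margin is on the shift between the two levels alone, not on how accurate either level is. Worked on this step, -30.5 kcal/mol plus 4.7 kcal/mol makes -25.8 kcal/mol; the value computed at B3LYP-D3(BJ)/def2-TZVP is -25.9 kcal/mol; the two values lie 0.1 kcal/mol apart, inside the margin. On the same geometries the more reliable ωB97M-V/def2-TZVP gives this step a reaction energy of -38.4 kcal/mol.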